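Let's put the step on the board and read it together: `FC(F)(F)[C:6]#[CH:5].C[B:4](Br)[Br:8]>>C[B:4](Br)/[C:6](C(F)(F)F)=[CH:5]\[Br:8]`. Look at the reacting atoms. C6 carries the trifluoromethyl group, C5 carries a hydrogen, and a triple bond joins the two. B4 carries a methyl group and two bromine atoms, and Br8 is one of those bromines. Which bonds must change? C6-B4 forms, C5-Br8 forms, and B4-Br8 breaks. The carbon-carbon bond is drawn triple on the left and double on the right.

As drawn, from left to right, this step is a haloboration of an alkyne, boron and the halogen adding to one side over four centres.

How high is the saddle point of this step? And when somebody quotes "the barrier", which number is meant? Let's fix a convention. Unless something else is named, barriers are counted from the separated molecules and given in electronic energy, in the gas phase, at ωB97M-V/def2-TZVP//B3LYP-D3(BJ)/def2-SVP. On that footing, the calculation finds a 16.8 kcal/mol barrier at ωB97M-V/def2-TZVP//B3LYP-D3(BJ)/def2-SVP in the gas phase, in electronic energy, above the separated molecules.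

Now keep the same saddle point and change the kind of energy. With zero-point energy included, the step shows a 17.4 kcal/mol barrier at ωB97M-V/def2-TZVP//B3LYP-D3(BJ)/def2-SVP in the gas phase, in electronic energy with zero-point energy, above the separated molecules. Enthalpy brings a 17.1 kcal/mol barrier at ωB97M-V/def2-TZVP//B3LYP-D3(BJ)/def2-SVP in the gas phase, in enthalpy, above the separated molecules. What about free energy? Here you meet a 30.1 kcal/mol barrier at ωB97M-V/def2-TZVP//B3LYP-D3(BJ)/def2-SVP in the gas phase, in free energy (harmonic, 1 atm), above the separated molecules. Seen from the geometry's own level, at B3LYP-D3(BJ)/def2-SVP in the gas phase, free energy (harmonic, 1 atm) in place of electronic energy raises the barrier, counted from the separated molecules, by 13.3 kcal/mol.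

What does the treatment of low modes after Grimme do? It places each vibration's entropy between that of a harmonic oscillator and that of a free rotor, the softer vibrations lying closer to the rotor. With that treatment, the step has a 30.7 kcal/mol barrier at ωB97M-V/def2-TZVP//B3LYP-D3(BJ)/def2-SVP in the gas phase, in free energy (low modes after Grimme, 1 atm), above the separated molecules. Next, change the standard state. The harmonic treatment then yields a 28.2 kcal/mol barrier at ωB97M-V/def2-TZVP//B3LYP-D3(BJ)/def2-SVP in the gas phase, in free energy (harmonic, 1 M), above the separated molecules. The low-mode treatment yields a 28.8 kcal/mol barrier at ωB97M-V/def2-TZVP//B3LYP-D3(BJ)/def2-SVP in the gas phase, in free energy (low modes after Grimme, 1 M), above the separated molecules.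

Now keep the geometries and change the level. With the saddle point and the minima on both sides kept as optimised at B3LYP-D3(BJ)/def2-SVP, the barrier in electronic energy above the separated molecules in the gas phase comes to 13.7 kcal/mol at B3LYP-D3(BJ)/def2-SVP, 17.4 kcal/mol at B3LYP-D3(BJ)/def2-TZVP, 16.6 kcal/mol at ωB97X-D/def2-SVP, 19.7 kcal/mol at ωB97X-D/def2-TZVP and 16.8 kcal/mol at ωB97M-V/def2-TZVP. What does each change do to the value at the geometry's own level? Take the basis set: in electronic energy in the gas phase, the change from B3LYP-D3(BJ)/def2-SVP to B3LYP-D3(BJ)/def2-TZVP//B3LYP-D3(BJ)/def2-SVP raises the barrier, counted from the separated molecules, by 3.7 kcal/mol. Swap the functional alone, and in electronic energy in the gas phase, the change from B3LYP-D3(BJ)/def2-SVP to ωB97X-D/def2-SVP//B3LYP-D3(BJ)/def2-SVP raises the barrier, counted from the separated molecules, by 2.9 kcal/mol. Swap functional and basis set at once, and in electronic energy in the gas phase, the change from B3LYP-D3(BJ)/def2-SVP to ωB97X-D/def2-TZVP//B3LYP-D3(BJ)/def2-SVP raises the barrier, counted from the separated molecules, by 6.0 kcal/mol.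

The medium comes last, with two continuum models for each of two solvents. Going from the gas phase to a conductor-like polarizable continuum model of acetonitrile at B3LYP-D3(BJ)/def2-SVP, in electronic energy, lowers the barrier, counted from the separated molecules, by 1.9 kcal/mol. With the second model, going from the gas phase to the SMD (solvation model based on density) continuum model of acetonitrile at B3LYP-D3(BJ)/def2-SVP, in electronic energy, lowers the barrier, counted from the separated molecules, by 2.1 kcal/mol. For the other solvent, going from the gas phase to a conductor-like polarizable continuum model of toluene at B3LYP-D3(BJ)/def2-SVP, in electronic energy, moves the barrier, counted from the separated molecules, by 0.9 kcal/mol: the two values count as about the same. With its second model, going from the gas phase to the SMD (solvation model based on density) continuum model of toluene at B3LYP-D3(BJ)/def2-SVP, in electronic energy, moves the barrier, counted from the separated molecules, by 0.5 kcal/mol: the two values count as about the same.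

Where does the step lead? The step has a -22.8 kcal/mol reaction energy at B3LYP-D3(BJ)/def2-SVP in the gas phase, in electronic energy, between the minima at the two ends of the path. It also has a -20.5 kcal/mol reaction energy at ωB97M-V/def2-TZVP//B3LYP-D3(BJ)/def2-SVP in the gas phase, in electronic energy, between the minima at the two ends of the path.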